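Question: for the rearrangement `C[N:1]1[C:7](=O)[C@@:5]1(C)[N:8](C)O>>C/[N:1]=[C:5](/C)[C:7](=O)[N:8](C)O`, how high is the barrier, what do the changing bonds look like at the saddle point, and how did a blind forecast do on each item?

The forecaster thought at once of a group shift paid for by the opening of a small ring. It reasoned that the ring bond to the carbonyl carbon should cost less to weaken than an ordinary amide bond would. The forecaster argued that N8 would remain a competent nucleophile toward C7. The forecaster also reasoned that positive character building at C5 would be stabilised by the lone pair on N1. The forecaster pictured N8 bridging C5 and C7 in a three-centre arrangement. It expected the two distances from N8 to be roughly alike, and it expected the departing bond to be slightly the longer of the two. On the barrier, the forecaster reasoned that breaking a bond to a quaternary carbon and disrupting an amide should be costly, but it thought that the ring opening and the nitrogen lone pair would temper the cost. The forecaster concluded that the transition state should be central.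

Now the structures as drawn. The reactant `C[N:8](O)[C@:5]1(C)[C:7](=O)[N:1]1C` holds a ring of three atoms, N1, C7 and C5. C7 carries the carbonyl oxygen. C5 carries a methyl group and the exocyclic nitrogen N8, which itself bears a methyl and a hydroxyl group. In the product `C/[N:1]=[C:5](/C)[C:7](=O)[N:8](C)O` the ring is open. N8-C5 breaks, C7-N1 breaks, and N8-C7 forms. C5-N1 rises to a double bond. The four reacting atoms form a ring of four at the transition state.

The geometry comes next. For the three forming and breaking bonds the calculation gives 1.78 Å for N8-C5 and 1.57 Å for C7-N1 and 1.62 Å for N8-C7 at the transition state. Setting the two bonds at the carbonyl carbon side by side, N8-C7 at the transition state, 1.62 Å, is longer than C7-N1, 1.57 Å.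

A word on terms is needed here: by bond order is meant the Wiberg bond order in the IAO basis, by charge the IAO charge, at B3LYP-D3(BJ)/def2-SVP on the data set's geometries. At the saddle point the calculation gives a bond order of 0.54 for N8-C5 at the transition state, a bond order of 0.72 for C7-N1 and a bond order of 0.63 for N8-C7. The fourth bond of the ring shows a bond order of 1.22 for C5-N1. On how far each has come: N8-C5 has made 46% of its change in bond order, and C7-N1 has made 43% of its change in bond order. For the new bond, N8-C7 has made 54% of its change in bond order. As one figure for all three, on average the three forming and breaking bonds stand at 48% of their change in bond order. The charges found there are 0.17 e on C5, 0.43 e on C7 and -0.04 e on N8. The ring nitrogen carries -0.28 e on N1.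

The energies need their convention: what follows is electronic energy at B3LYP-D3/TZVP in the gas phase wherever nothing else is named, with each barrier counted from the reactant as the data set optimised it on its own. Bond orders and charges are ours, at B3LYP-D3(BJ)/def2-SVP on the geometries of the RGD1 data set; the energies are that set's own, at B3LYP-D3/TZVP; the set assigned the saddle point to this reaction with a trained classifier, and it reports no path followed from it at a DFT level. The data set lists this step in the opposite direction: the side told here as the reactant is the one that it lists as the product, and the barrier told here is counted from the data set's own energies of the saddle point and of that side. For the climb the calculation gives a 57.1 kcal/mol barrier in electronic energy at B3LYP-D3/TZVP in the gas phase (above the reactant as the data set optimised it on its own). Between the two sides it gives a -31.8 kcal/mol reaction energy in electronic energy at B3LYP-D3/TZVP in the gas phase (between the molecules of the two sides, each as the data set optimised it on its own). For the way back it gives a reverse barrier in electronic energy at B3LYP-D3/TZVP in the gas phase (above the product as the data set optimised it on its own) that comes to 88.9 kcal/mol.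

The verdicts follow, item by item. On the breaking bond at N8: the blind forecast of 1.95 Å for N8-C5 at the transition state was 0.17 Å too long. On the forming bond at N8: the forecast of 1.85 Å for N8-C7 was 0.23 Å too long. On the position of the saddle point: the blind forecast that the transition state would be central holds: the transition state is central. On the barrier: the blind forecast of 30.0 kcal/mol for the barrier in electronic energy at B3LYP-D3/TZVP in the gas phase (above the reactant as the data set optimised it on its own) was 27.1 kcal/mol too low.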